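`O=C[C:5]1=[CH:8][C@H:9](c2ccccc2)[N:3]=[N:1][CH2:7]1>>O=C[C:5](/[CH:8]=[CH:9]\c1ccccc1)=[CH2:7].[N:3]#[N:1]`

`C[C:5]1=[CH:8][C@H:9](c2ccccc2)[N:3]=[N:1][CH2:7]1>>C[C:5](/[CH:8]=[CH:9]\c1ccccc1)=[CH2:7].[N:3]#[N:1]`

Read from left to right, both reactions drawn here are of one class: each is a retro-Diels-Alder loss of dinitrogen from a 3,6-dihydropyridazine to a diene.

Same in both: a six-membered ring of four carbons and two nitrogens, with a phenyl group on its one stereocentre. Tracing the ring: N1 and N3 are joined by a double bond, N3 is bonded to C9, which carries the phenyl group, C9 to C8, C8 to C5 by a double bond, C5 to C7, a methylene, and C7 back to N1. In each member two ring bonds break, C9-N3 and C7-N1. In the same step the remaining ring bonds change as drawn: C9-C8 rises to a double bond, C5-C7 rises to a double bond, C8-C5 drops to a single bond, and N1-N3 rises to a triple bond. The one change is the group on C5: a formyl group in the formyl member, a methyl group in the methyl member. C5 is an end of neither breaking bond; it stands next to C7, an end of C7-N1. The products are dinitrogen, from N1 and N3, and an open-chain diene with a methylene end at C7, the varied group still on C5, and the phenyl group on C9, drawn cis across C9-C8.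

One set of geometries, from the gas phase, serves both media; the barriers are told in electronic energy, all of them at B3LYP-D3(BJ)/def2-SVP; for either member a barrier is the height above the reactant at its lowest located minimum; no lower barrier is named where the two lie within 1.0 kcal/mol.

For the formyl member the barrier in the gas phase is 7.0 kcal/mol, for the methyl member it is 10.3 kcal/mol: the two lie 3.3 kcal/mol apart, and the formyl member has the lower barrier.

In a conductor-like polarizable continuum model of toluene the calculation gives 8.2 kcal/mol for the formyl member and 11.6 kcal/mol for the methyl member, a gap of 3.4 kcal/mol with the formyl member as the lower.

From the gas phase to the conductor-like model of toluene the formyl member's barrier moves by +1.2 kcal/mol and the methyl member's by +1.3 kcal/mol; taken as the methyl member's barrier less the formyl member's, the gap is +3.3 kcal/mol in the gas phase and +3.4 kcal/mol in the conductor-like model of toluene, a move of 0.1 kcal/mol.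

Across 315 counted pairs of 253 reactions in this class, the same change of medium moves a barrier by 1.1 kcal/mol in the median and a pair's gap by 0.2 kcal/mol, sizes without sign; eight of ten gaps move by 0.4 kcal/mol or less; among the 144 pairs with a called gap in the gas phase the order is the same in the conductor-like model of toluene for 127, the other way round for none and too close to call for 17; the count holds this pair too.

Where a further pair of the class comes in, the estimate of the gap in the conductor-like model of toluene is the gap in the gas phase, to within 0.4 kcal/mol in eight cases of ten; the barriers themselves move at least twice as far: 1.1 kcal/mol in the median against 0.2 kcal/mol; the 0.4 kcal/mol comes from the spread of the gaps' moves and holds nothing of the error of the continuum model.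

For this pair the gap's move is 0.1 kcal/mol: within the 0.4 kcal/mol of eight in ten; the order of the two holds, with the formyl member the lower in the gas phase as in the conductor-like model of toluene.

How often such an estimate holds was counted on some computed cases of the class; for further cases it may hold less often.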